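The question is which bonds change, and how high the barrier is, in the step `NC[CH:1]=[CH2:6].[OH:4][CH2:2][CH3:3]>>[O:4]=[CH2:2].NC[CH:1]([CH3:6])[CH3:3]`. As drawn, C1 and C6 are the two carbons of the terminal alkene of allylamine, `[CH2:6]=[CH:1]CN`: C1 bears one hydrogen and the aminomethyl group, with the amino nitrogen on the carbon next to C1, and C6 is an unsubstituted methylene end. In ethanol, `[CH3:3][CH2:2][OH:4]`, the methylene carbon C2 bears the hydroxyl oxygen O4 and the methyl carbon C3, which carries three hydrogens, and H4 is the hydroxyl hydrogen on O4. Both molecules are neutral as drawn. This step is classed by the bonds that change in it: a carbon-carbon bond forms, a carbon-hydrogen bond forms, a carbon-carbon bond breaks, a hydrogen-oxygen bond breaks, a carbon-oxygen single bond becomes a double bond and a carbon-carbon double bond becomes a single bond; the other members are steps that start from two molecules, taken from a public data set and computed anew, that share this pattern. The class takes in which changing bonds share an atom and leaves out all else in a structure; in size the members go up to 10 non-hydrogen atoms. In this step the O4-H4 bond breaks and H4-C6 forms, so the hydroxyl hydrogen of ethanol ends on the methylene end of the alkene. The C2-C3 bond breaks and C3-C1 forms, so the methyl group of ethanol ends on C1. In the same step C1-C6 drops to a single bond and C2-O4 rises to a double bond. At the saddle point the reacting atoms C1, C6, H4, O4, C2 and C3 form a ring of six atoms. The products are formaldehyde, `[CH2:2]=[O:4]`, in which C2 keeps its two hydrogens, and isobutylamine, `[CH3:6][CH:1]([CH3:3])CN`, whose C1 now bears two methyl groups, C3 and C6, beside the aminomethyl group and one hydrogen. B3LYP-D3(BJ)/def2-SVP for energies, geometries and harmonic frequencies alike, ideal gases at 298.15 K and 1 atm each; in this class two molecules meet at the saddle point, and barriers count from the separated molecules. From electronic to Gibbs free energy a barrier adds three changes: zero-point energy, thermal enthalpy, and entropy times minus the temperature. This step's barrier is 74.2 kcal/mol in electronic energy and 84.2 kcal/mol in free energy: a correction of +10.0 kcal/mol. Taken alone the entropy term amounts to +12.7 kcal/mol; joining two freely moving molecules into one unit at the saddle point trades translation and rotation for vibration. +9.3 kcal/mol is the median correction over 67 of the class's steps, and +7.6 kcal/mol to +10.8 kcal/mol holds four in five of them; the step told here lies inside that range. An estimate for a further step of the class: its electronic barrier and 9.3 kcal/mol on top, give or take 1.7 kcal/mol; at least four counted steps in five bear that out. Here: 83.5 kcal/mol by the sum, 84.2 kcal/mol by the calculation: 0.7 kcal/mol apart, inside the margin. This step's electronic barrier is better taken from ωB97M-V/def2-TZVP, which on the same geometries gives 85.5 kcal/mol.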